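Look at what sits on the reacting atoms in `CO[B:8](OC)[CH2:2]/[CH:1]=[CH:6]/Cl.c1csc([CH:5]=[O:9])c1>>CO[B:8](OC)[O:9][C@H:5](c1cccs1)[C@H:6](Cl)[CH:1]=[CH2:2]`. B8 carries two methoxy groups and C2, and C2 is joined to C1. C1 is double-bonded to C6, and C6 bears a chlorine. On the other partner, C5 carries the thiophene ring and is double-bonded to O9. What has to happen to these atoms? C6-C5 forms and B8-O9 forms, while C2-B8 breaks. C1-C2 rises to a double bond, C6-C1 drops to a single bond, and O9-C5 drops to a single bond. The step drawn here, read from left to right, is an allylboration of an aldehyde. At the transition state, the reacting atoms form a ring of six atoms, a chair.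

So how high is the barrier, and which of its several numbers do you mean when you say "the barrier"? We need a convention: energies are given in electronic energy at ωB97M-V/def2-TZVP//B3LYP-D3(BJ)/def2-SVP in the gas phase, unless something else is named, and a barrier is counted from the separated molecules. On that footing, the calculation gives the step an 11.3 kcal/mol barrier in electronic energy above the separated molecules at ωB97M-V/def2-TZVP//B3LYP-D3(BJ)/def2-SVP in the gas phase. What happens when the nuclei vibrate? Next in line stands a 12.5 kcal/mol barrier in electronic energy with zero-point energy above the separated molecules at ωB97M-V/def2-TZVP//B3LYP-D3(BJ)/def2-SVP in the gas phase. After it you meet an 11.5 kcal/mol barrier in enthalpy above the separated molecules at ωB97M-V/def2-TZVP//B3LYP-D3(BJ)/def2-SVP in the gas phase.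

Now for the quantity that enters a rate expression. The free energy of activation is the gap in free energy between the saddle point and the starting point. Its plainest version is a 27.9 kcal/mol barrier in free energy (harmonic, 1 atm) above the separated molecules at ωB97M-V/def2-TZVP//B3LYP-D3(BJ)/def2-SVP in the gas phase. Two settings remain: how the soft vibrations are treated and which standard state applies. The soft vibrations treated the other way give a 28.0 kcal/mol barrier in free energy (low modes after Grimme, 1 atm) above the separated molecules at ωB97M-V/def2-TZVP//B3LYP-D3(BJ)/def2-SVP in the gas phase. Moving the standard state brings a 26.0 kcal/mol barrier in free energy (harmonic, 1 M) above the separated molecules at ωB97M-V/def2-TZVP//B3LYP-D3(BJ)/def2-SVP in the gas phase, and with both changes you reach a 26.2 kcal/mol barrier in free energy (low modes after Grimme, 1 M) above the separated molecules at ωB97M-V/def2-TZVP//B3LYP-D3(BJ)/def2-SVP in the gas phase.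

From where do you count? Two partners offer two starting points. Take the other one, and the calculation has a 19.9 kcal/mol barrier in electronic energy above the complex of the two partners at ωB97M-V/def2-TZVP//B3LYP-D3(BJ)/def2-SVP in the gas phase. Beside it stands a 23.7 kcal/mol barrier in free energy (harmonic, 1 M) above the complex of the two partners at ωB97M-V/def2-TZVP//B3LYP-D3(BJ)/def2-SVP in the gas phase. How far apart do the two zeros lie? Counted from the complex of the two partners the barrier in electronic energy at B3LYP-D3(BJ)/def2-SVP in the gas phase is 12.4 kcal/mol higher than counted from the separated molecules. Keep basis-set superposition in mind: with a double-zeta basis, partners that sit close use each other's basis functions, so the complex and the saddle point both come out a few kcal/mol too low relative to the separated molecules.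

Where does the step lead? The path closes with a reaction energy of -25.7 kcal/mol in electronic energy between the minima at the two ends of the path at ωB97M-V/def2-TZVP//B3LYP-D3(BJ)/def2-SVP in the gas phase.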